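`CO[C:8]([O:7][C@H:3](c1ccccn1)[CH:6]=[CH2:5])=[CH2:1]`

Two bonds are what I look for here: C1-C5 has to be made and O7-C3 has to be broken in `CO[C:8]([O:7][C@H:3](c1ccccn1)[CH:6]=[CH2:5])=[CH2:1]>>CO[C:8](=[O:7])[CH2:1][CH2:5]/[CH:6]=[CH:3]/c1ccccn1`. As drawn, from left to right, this step is a Claisen-type [3,3]-sigmatropic rearrangement of an allyl vinyl or allyl aryl ether, sulfide or amine.

Reading the drawing, C8 carries the methoxy group and the methylene end C1, and O7 links C8 to C3. C3 carries the pyridine ring and the vinyl group, whose methylene end is C5. So the two methylene ends are the carbons that join, and the chain running from C1 through C8, O7, C3 and C6 to C5 is what reorganises. Along that chain, C8-O7 rises to a double bond and C3-C6 rises to a double bond, while C1-C8 drops to a single bond and C6-C5 drops to a single bond. The product is a methyl ester with the pyridine ring still on C3.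

The saddle point and the minima on both sides were optimised at B3LYP-D3(BJ)/def2-SVP, and at the saddle point the reacting atoms form a ring of six atoms in a chair shape. Every other level is a single point on those geometries. How high is the barrier to this reshuffling of bonds, and how far does that number differ from level to level? And what does each level give for the reaction energy?

For what comes next, here the level is B3LYP-D3(BJ)/def2-SVP in the gas phase, energies are told in electronic energy and a barrier is measured from the reactant at its lowest located minimum, save where something else is named. On that footing the calculation finds a 17.6 kcal/mol barrier in electronic energy above the reactant at its lowest located minimum at B3LYP-D3(BJ)/def2-SVP in the gas phase. Next in line among the levels comes a 19.0 kcal/mol barrier in electronic energy above the reactant at its lowest located minimum at B3LYP/def2-SVP//B3LYP-D3(BJ)/def2-SVP in the gas phase. Another single point gives a 24.6 kcal/mol barrier in electronic energy above the reactant at its lowest located minimum at ωB97X-D/def2-SVP//B3LYP-D3(BJ)/def2-SVP in the gas phase. The last single point delivers a 22.1 kcal/mol barrier in electronic energy above the reactant at its lowest located minimum at ωB97X-D/6-311+G(d,p)//B3LYP-D3(BJ)/def2-SVP in the gas phase.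

Now the reaction energies, in the same order of levels, for the whole change from the allyl ether side to the ester. The optimised structures themselves have a reaction energy that comes to -39.7 kcal/mol in electronic energy between the reactant and the product, each at its lowest located minimum at B3LYP-D3(BJ)/def2-SVP in the gas phase. The next entry is a reaction energy that comes to -41.5 kcal/mol in electronic energy between the reactant and the product, each at its lowest located minimum at B3LYP/def2-SVP//B3LYP-D3(BJ)/def2-SVP in the gas phase. After that stands a reaction energy that comes to -40.8 kcal/mol in electronic energy between the reactant and the product, each at its lowest located minimum at ωB97X-D/def2-SVP//B3LYP-D3(BJ)/def2-SVP in the gas phase. The series closes with a reaction energy that comes to -41.5 kcal/mol in electronic energy between the reactant and the product, each at its lowest located minimum at ωB97X-D/6-311+G(d,p)//B3LYP-D3(BJ)/def2-SVP in the gas phase.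

What I want in the end is each barrier held against the level at which the geometries were found. Going from B3LYP-D3(BJ)/def2-SVP to B3LYP/def2-SVP//B3LYP-D3(BJ)/def2-SVP, in electronic energy in the gas phase, raises the barrier, counted from the reactant at its lowest located minimum, by 1.4 kcal/mol. Taking the next single point, going from B3LYP-D3(BJ)/def2-SVP to ωB97X-D/def2-SVP//B3LYP-D3(BJ)/def2-SVP, in electronic energy in the gas phase, raises the barrier, counted from the reactant at its lowest located minimum, by 7.0 kcal/mol. For the last one, going from B3LYP-D3(BJ)/def2-SVP to ωB97X-D/6-311+G(d,p)//B3LYP-D3(BJ)/def2-SVP, in electronic energy in the gas phase, raises the barrier, counted from the reactant at its lowest located minimum, by 4.5 kcal/mol.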